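Let us start with what stands on the board, the azide `COC(=O)[N:1]=[N+:7]=[N-:3]` and the alkene `CC/[CH:2]=[CH:6]/C`. The azide is a chain of three nitrogens. N1 carries the ester group, N7 sits in the middle with the formal positive charge, and N3 is the bare terminal nitrogen with the formal negative charge. On the alkene, C2 carries the ethyl group and C6 carries the methyl group, and the two alkyl groups are drawn trans across the double bond. The two ends of the azide carry different things, and the two alkene carbons differ by one methylene group.

We can lay the azide across the alkene in two ways. In both, N1 and N3 each take one alkene carbon, and a ring of five atoms closes, with two carbons and three nitrogens in it. On path 2, N1-C2 and N3-C6 form, and we draw that as `COC(=O)[N:1]=[N+:7]=[N-:3].CC/[CH:2]=[CH:6]/C>>CC[C@H:2]1[N:1](C(=O)OC)[N:7]=[N:3][C@@H:6]1C`. On path 1 the alkene carbons swap partners: N1-C6 and N3-C2 form, and we draw that as `COC(=O)[N:1]=[N+:7]=[N-:3].CC/[CH:2]=[CH:6]/C>>CC[C@H:2]1[N:3]=[N:7][N:1](C(=O)OC)[C@@H:6]1C`. On either path C2-C6 drops to a single bond, and N1-N7 drops to a single bond too. The ethyl group ends up next to the ester-bearing nitrogen on path 2, and the methyl group ends up next to it on path 1. The bonds are the same in kind, and the fork comes down to one question: how high is each way over?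

From the structures alone, the forecaster reasoned that two small effects would compete. The forecaster argued that ethyl would be a marginally stronger donor than methyl, and that this would send N3 to C6 along path 2. It reasoned that N1 with its ester group would look for the carbon with the smaller alkyl group, and that this would send N1 to C6 along path 1. The forecaster judged that both effects would be tiny and that they would pull in opposite directions. The forecaster expected that the two barriers would come out about the same.

What follows is electronic energy at ωB97M-V/def2-TZVP on geometries from B3LYP-D3(BJ)/def2-SVP in the gas phase, with each barrier counted from the separated molecules, wherever nothing else is named. The blind forecast that the two barriers would come out about the same holds: the barrier in electronic energy above the separated molecules at ωB97M-V/def2-TZVP//B3LYP-D3(BJ)/def2-SVP in the gas phase on path 2, 20.4 kcal/mol, and that on path 1, 20.3 kcal/mol, are about the same. We write the gap between them on the board: the barrier in electronic energy above the separated molecules at ωB97M-V/def2-TZVP//B3LYP-D3(BJ)/def2-SVP in the gas phase of path 1 and that of path 2 lie 0.1 kcal/mol apart, which counts as about the same. Path 1 and path 2 lie too close to name a winner.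

Now we walk each path up to its saddle point, where the reacting atoms form a ring of five atoms. The bond orders are of Wiberg's kind, in the IAO basis and the charges are IAO charges, at B3LYP-D3(BJ)/def2-SVP. Take path 2, with N1-C2 and N3-C6 as the new bonds. N1-C2 at the transition state of path 2, 2.21 Å, is longer than N3-C6, 2.16 Å. Then path 1, with the partners swapped. N3-C2 at the transition state of path 1, 2.16 Å, is shorter than N1-C6, 2.22 Å. Where do the two saddle points sit on the way from the separate molecules to the ring? The transition state is early in both paths.

Next come the two azide ends. The two paths are about the same in the charge on N1 and the charge on N3, all at the transition state. The alkene carbons are the atoms to compare next. On path 2, C2 meets N1 and C6 meets N3, and the optimised structure has a charge of -0.06 e on C2 at the transition state of path 2 and a charge of -0.13 e on C6. On path 1, C6 meets N1 and C2 meets N3, and the structure has a charge of -0.06 e on C6 at the transition state of path 1 and a charge of -0.14 e on C2.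

The two rings are the next thing to compare. The reaction energy in electronic energy between the separate, relaxed molecules of the two sides at ωB97M-V/def2-TZVP//B3LYP-D3(BJ)/def2-SVP in the gas phase on path 2, -34.2 kcal/mol, and that on path 1, -34.2 kcal/mol, are about the same. One more pair of barriers goes on the board. The barrier in electronic energy above the separated molecules at B3LYP-D3(BJ)/def2-SVP in the gas phase on path 2, 13.0 kcal/mol, and that on path 1, 13.0 kcal/mol, are about the same.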